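Two bonds have to break in `O=[N+]([O-])[C:1]1=[C:8](Cl)[CH2:3][N:9]=[N:5][CH2:4]1>>O=[N+]([O-])[C:1]([C:8](Cl)=[CH2:3])=[CH2:4].[N:9]#[N:5]`: C3-N9 and C4-N5. Nothing new gets made between atoms that were apart; what gets made is bond order. C3-C8 rises to a double bond, C1-C4 rises to a double bond and N5-N9 rises to a triple bond, while C8-C1 drops to a single bond. Reading the drawing, the starting material is a six-membered ring of C1, C8, C3, N9, N5 and C4, with the nitro group on C1 and the chlorine on C8. C3 and C4 are the two methylene carbons, each bonded to one ring nitrogen. With N9 and N5 gone as dinitrogen, what stays is an open chain of four carbons, C3, C8, C1 and C4, still carrying both substituents. As drawn, from left to right, this step is a retro-Diels-Alder loss of dinitrogen from a 3,6-dihydropyridazine to a diene.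

The saddle point and the minima on both sides were optimised at B3LYP-D3(BJ)/def2-SVP in the gas phase. Two other levels were then applied as single points on those geometries. B3LYP/def2-SVP comes first; it keeps the basis set of the optimisation. PBE0-D3(BJ)/def2-TZVP comes next, with a different functional and a different basis set. Somebody planning work with this ring has two plain questions. How high is the barrier to losing dinitrogen? How far does that figure shift when the level is changed?

For the energies, what follows is electronic energy at B3LYP-D3(BJ)/def2-SVP in the gas phase wherever nothing else is named, with each barrier counted from the reactant at its lowest located minimum. Take the shifts on their own, level by level. Set against B3LYP-D3(BJ)/def2-SVP, B3LYP/def2-SVP//B3LYP-D3(BJ)/def2-SVP moves the barrier, counted from the reactant at its lowest located minimum, by 0.2 kcal/mol, which counts as about the same, both in electronic energy in the gas phase. Next, set against B3LYP-D3(BJ)/def2-SVP, PBE0-D3(BJ)/def2-TZVP//B3LYP-D3(BJ)/def2-SVP raises the barrier, counted from the reactant at its lowest located minimum, by 2.5 kcal/mol, both in electronic energy in the gas phase.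

Now the height of the saddle point itself. The barrier in electronic energy above the reactant at its lowest located minimum in the gas phase, always with the saddle point and the minima on both sides as optimised at B3LYP-D3(BJ)/def2-SVP, comes to 9.7 kcal/mol at B3LYP-D3(BJ)/def2-SVP, 9.9 kcal/mol at B3LYP/def2-SVP and 12.2 kcal/mol at PBE0-D3(BJ)/def2-TZVP.

What about the two ends of the step, the ring on one side and the open chain plus dinitrogen on the other? The calculation sets the step at a -31.5 kcal/mol reaction energy in electronic energy between the separate, relaxed molecules of the two sides at B3LYP-D3(BJ)/def2-SVP in the gas phase. Alongside it stands a -35.3 kcal/mol reaction energy in electronic energy between the separate, relaxed molecules of the two sides at B3LYP/def2-SVP//B3LYP-D3(BJ)/def2-SVP in the gas phase. The remaining figure is a -26.8 kcal/mol reaction energy in electronic energy between the separate, relaxed molecules of the two sides at PBE0-D3(BJ)/def2-TZVP//B3LYP-D3(BJ)/def2-SVP in the gas phase. Outside that comparison, ωB97M-V/def2-TZVP, which benchmarks usually find more accurate, gives this step a reaction energy of -37.1 kcal/mol on the same geometries.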